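Read the drawing before anything else: `Br/[CH:7]=[CH:9]/[CH:4]=[CH2:5].CN(C)C(=O)C[CH:1]=[O:8]>>CN(C)C(=O)C[C@H:1]1[C@@H:7](Br)[CH:9]=[CH:4][CH2:5][O:8]1`. Bromine sits on C7, at one end of the diene, and the chain runs on through C9 and C4 to C5, a methylene end with no substituent. In the aldehyde, the carbonyl carbon C1 carries a hydrogen and a methylene group, and that methylene group leads to a dimethylamide group. O8 is the carbonyl oxygen.

Which bonds have to change? C7-C1 forms and C5-O8 forms, so a ring closes through C1, C7, C9, C4, C5 and O8. C1-O8 drops to a single bond. C7-C9 and C4-C5 each drop to a single bond, and C9-C4 rises to a double bond. In the product, bromine stays on C7, which now stands next to C1, and the dimethylamide group hangs on C1 through its methylene group.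

As drawn, from left to right, this step is a hetero-Diels-Alder reaction of a diene with a heterodienophile.

Where do the structures of this step come from? The saddle point and the minima on both sides were optimised at B3LYP-D3(BJ)/def2-SVP, and every other level named below is a single point on those structures. At the saddle point the reacting atoms form a ring of six atoms, and the shape is endo.

What barrier and what reaction energy belong to this step? The level is B3LYP-D3(BJ)/def2-SVP in the gas phase, the energies are given in electronic energy and a barrier is counted from the separated molecules, unless something else is named. The step comes with a 19.5 kcal/mol barrier at B3LYP-D3(BJ)/def2-SVP in the gas phase, in electronic energy, above the separated molecules. Its overall balance is a -31.0 kcal/mol reaction energy at B3LYP-D3(BJ)/def2-SVP in the gas phase, in electronic energy, between the separate, relaxed molecules of the two sides.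

Two questions stay open. What does the same functional give with another basis set, and what does another functional give with the same basis set?

The basis set comes next. On the same structures the calculation finds a 23.7 kcal/mol barrier at B3LYP-D3(BJ)/def2-TZVP//B3LYP-D3(BJ)/def2-SVP in the gas phase, in electronic energy, above the separated molecules. The overall balance of the step comes to a -24.2 kcal/mol reaction energy at B3LYP-D3(BJ)/def2-TZVP//B3LYP-D3(BJ)/def2-SVP in the gas phase, in electronic energy, between the separate, relaxed molecules of the two sides. With B3LYP-D3(BJ)/def2-SVP as the reference, B3LYP-D3(BJ)/def2-TZVP//B3LYP-D3(BJ)/def2-SVP gives a barrier, counted from the separated molecules, that is 4.2 kcal/mol higher, in electronic energy in the gas phase.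

The other functional comes next, on the same structures once more. A single point on them yields a 23.2 kcal/mol barrier at ωB97X-D/def2-SVP//B3LYP-D3(BJ)/def2-SVP in the gas phase, in electronic energy, above the separated molecules. For the step as a whole there stands a -35.3 kcal/mol reaction energy at ωB97X-D/def2-SVP//B3LYP-D3(BJ)/def2-SVP in the gas phase, in electronic energy, between the separate, relaxed molecules of the two sides. With B3LYP-D3(BJ)/def2-SVP as the reference, ωB97X-D/def2-SVP//B3LYP-D3(BJ)/def2-SVP gives a barrier, counted from the separated molecules, that is 3.7 kcal/mol higher, in electronic energy in the gas phase. Outside that comparison, ωB97M-V/def2-TZVP, which benchmarks usually find more accurate, gives this step a barrier of 25.1 kcal/mol and a reaction energy of -31.7 kcal/mol on the same geometries.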